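The diazo compound `CC[C:1](C)=[N+:8]=[N-:2]` carries a methyl and an ethyl group on C1, and N8 stands between C1 and the terminal nitrogen N2. The alkyne `[CH:7]#[C:5]COC(F)(F)F` has a hydrogen on C7 and a methylene on C5, and a trifluoromethoxy group hangs on that methylene. The alkyne `C#CCc1ccccn1` has a 2-pyridyl ring on the same methylene. The trifluoromethoxy member runs as `CC[C:1](C)=[N+:8]=[N-:2].FC(F)(F)OC[C:5]#[CH:7]>>CC[C@:1]1(C)[N:8]=[N:2][CH:7]=[C:5]1COC(F)(F)F`. Two bonds form, C1-C5 and N2-C7. The product drawn holds a ring of five atoms. The group that is changed stands one carbon away from C5 and is bonded to no reacting atom.

What should this change do to the barrier? The forecaster reasoned that the diazo compound would donate into the empty orbital of the alkyne. It reasoned that the trifluoromethoxy group would pull density from the triple bond through the methylene. The forecaster judged that the 2-pyridyl group would act more weakly on the alkyne. The forecaster thought that contact between the pyridine ring and the diazo unit could offset part of that advantage and would not reverse it. The forecaster expected the trifluoromethoxy member to have the lower barrier, by a small gap.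

Unless something else is named, barriers are counted from the separated molecules and given in electronic energy, in the gas phase, at ωB97M-V/def2-TZVP//B3LYP-D3(BJ)/def2-SVP. The blind forecast that the trifluoromethoxy member would have the lower barrier holds: the barrier in electronic energy above the separated molecules at ωB97M-V/def2-TZVP//B3LYP-D3(BJ)/def2-SVP in the gas phase for the trifluoromethoxy member, 9.6 kcal/mol, is lower than that for the 2-pyridyl member, 11.9 kcal/mol. On the size of the gap, the blind forecast of 1.2 kcal/mol for the gap by which the trifluoromethoxy member would lie below the other, both barriers taken in electronic energy above the separated molecules at ωB97M-V/def2-TZVP//B3LYP-D3(BJ)/def2-SVP in the gas phase, came out 1.1 kcal/mol too small, which counts as a hit.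

What separates the two members, then? In the calculation, the barrier in electronic energy above the separated molecules at ωB97M-V/def2-TZVP//B3LYP-D3(BJ)/def2-SVP in the gas phase of the 2-pyridyl member lies 2.3 kcal/mol above that of the trifluoromethoxy member.

Next come the two transition states. Bond orders are Wiberg bond orders in the IAO basis, at B3LYP-D3(BJ)/def2-SVP. The methylene stands on C5, the carbon of C1-C5, and N2-C7 closes at the other alkyne carbon. How far along is each of these bonds? For the pair as a whole, the transition state is early in both members. On the forming bonds themselves, at the transition state of the trifluoromethoxy member, C1-C5 and N2-C7 are about equally far along. Placed side by side, the two members are about the same in the C1-C5 distance, the N2-C7 distance, the share of its change in bond order that C1-C5 has made and the share of its change in bond order that N2-C7 has made, all at the transition state.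

Where does each step end? The trifluoromethoxy member ends at `CC[C@]1(C)N=NC=C1COC(F)(F)F`, and the 2-pyridyl member ends at `CC[C@@]1(C)N=NC=C1Cc1ccccn1`. For the energy of the whole step, the reaction energy in electronic energy between the separate, relaxed molecules of the two sides at ωB97M-V/def2-TZVP//B3LYP-D3(BJ)/def2-SVP in the gas phase for the 2-pyridyl member, -61.2 kcal/mol, is higher than that for the trifluoromethoxy member, -62.9 kcal/mol.

What do the barriers come to at the level of the geometries? In the calculation, the barrier in electronic energy above the separated molecules at B3LYP-D3(BJ)/def2-SVP in the gas phase for the 2-pyridyl member, 8.3 kcal/mol, is higher than that for the trifluoromethoxy member, 6.2 kcal/mol.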